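Look at this reaction and ask what sits at the atoms that react: `CC(=O)[N:1]=[S@:4](c1cccc(Cl)c1)[CH2:9][C:3](C)=[CH2:5]>>CC(=O)[N:1]([CH2:5][C:3](C)=[CH2:9])[S:4]c1cccc(Cl)c1`. The step drawn here, read from left to right, is a [2,3] rearrangement of an allyl sulfilimine to an N-allyl sulfenamide.

What do you see on the left? The sulfur S4 has three partners as drawn: the nitrogen N1 through a double bond, a benzene ring with a chlorine meta to the sulfur, and the methylene carbon C9. N1 bears an acetyl group, attached through its carbonyl carbon. C9 is bonded to C3, an alkene carbon that holds a methyl group and is double-bonded to the terminal methylene carbon C5. S4 is drawn with a defined configuration.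

And on the right? You now have an acetyl amide whose nitrogen N1 has three single bonds: to the carbonyl carbon, to S4 and to C5. S4 has two partners, N1 and the chlorinated ring, and no configuration is marked on it.

Which bonds are new, and which are gone? C5-N1 forms. C9-S4 breaks. Between sulfur and nitrogen, the drawing has a double bond on the left and a single bond on the right. The alkene changes place as well: C5-C3 drops to a single bond, and C3-C9 rises to a double bond. What has become of the two carbon ends? C5 is a methylene between N1 and C3, and C9 is the terminal alkene carbon.

Electronic energies in the gas phase are used throughout; the geometries come from B3LYP-D3(BJ)/def2-SVP and stay the same at both levels; by reaction energy is meant the difference between the reactant and the product, each at its lowest located minimum. The reaction energy of this step is -31.4 kcal/mol at B3LYP-D3(BJ)/def2-SVP, -23.9 kcal/mol at ωB97M-V/def2-TZVP; the shift is +7.5 kcal/mol. Within the class, over 70 counted steps, the median shift is +6.8 kcal/mol, with eight of ten between +5.8 kcal/mol and +8.2 kcal/mol; this step, one of those counted, lies inside that span. Given a further step of the class, its reaction energy at B3LYP-D3(BJ)/def2-SVP plus 6.8 kcal/mol stands for the one at ωB97M-V/def2-TZVP, with a margin of 1.4 kcal/mol, that span's farthest reach from its median; the margin is on the shift between the two levels alone, not on how accurate either level is. Applied to this step, the rule turns -31.4 kcal/mol into -24.6 kcal/mol (plus 6.8 kcal/mol); at ωB97M-V/def2-TZVP the calculation gives -23.9 kcal/mol; the difference, 0.7 kcal/mol, is inside the margin; taken over unchanged, the value at B3LYP-D3(BJ)/def2-SVP would lie 7.5 kcal/mol from the one at ωB97M-V/def2-TZVP.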